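The forecaster could see the structures, the bonds that change, the level and the medium, and it could see no number of the calculation. Before it stood this reaction: `Cl/[CH:2]=[CH:5]\[CH:4]=[CH2:6].FC(F)[CH:9]=[O:7]>>FC(F)[C@H:9]1[C@H:2](Cl)[CH:5]=[CH:4][CH2:6][O:7]1`. The step drawn here, read from left to right, is a hetero-Diels-Alder reaction of a diene with a heterodienophile. Partner A is `[CH2:6]=[CH:4]/[CH:5]=[CH:2]\Cl`, which bears C2, C4, C5 and C6, and partner B is `[O:7]=[CH:9]C(F)F`, which bears O7 and C9.

What can be read from the drawing alone? C2 carries the chlorine and stands at one end of the diene, with C6 as the methylene end at the other. C9 carries the difluoromethyl group and is double-bonded to O7. The new bonds C2-C9 and C6-O7 close a six-membered ring in the product. C2-C5, C4-C6 and C9-O7 each drop to a single bond, and C5-C4 rises to a double bond.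

What should the saddle point look like? The forecaster reasoned that the empty orbital of the carbonyl would have its largest lobe on C9. It expected C2-C9 to be the advanced bond at the saddle point, and it expected C6-O7 to trail at a considerably longer distance. The forecaster judged the average degree of bond formation to be intermediate, so it concluded that the transition state would be central.

How high should the barrier be? The forecaster argued that the chlorine on C2 would push the barrier up as a weak deactivator of the diene. It reasoned that joining two molecules would add a further free-energy penalty. The forecaster inferred one figure for the barrier above the separated molecules from these arguments.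

What kind of saddle point connects the two sides? In the calculation it carries a single imaginary frequency of 527i cm-1, and the path runs in one stage. Of the stretching of the two forming bonds in the imaginary mode, C2-C9 makes up 64%.

How long are the two new bonds there? The optimised structure has C2-C9 measuring 2.06 Å at the transition state. The forecast of 2.05 Å for C2-C9 is 0.01 Å shorter than the calculated value and counts as a hit. The same structure also has C6-O7 measuring 2.08 Å. The forecast of 2.50 Å for C6-O7 is 0.42 Å longer than the calculated value. The product end of the path brings C2-C9 measuring 1.53 Å at the product end of the path and C6-O7 measuring 1.42 Å.

For the next question, charges are IAO charges and bond orders are Wiberg bond orders in the IAO basis, at B3LYP-D3(BJ)/def2-SVP. How far have the bonds come at the saddle point? The computed structure has a C2-C9 bond order of 0.45 at the transition state and a C6-O7 bond order of 0.32. Along the diene it shows a C2-C5 bond order of 1.37, a C5-C4 bond order of 1.43 and a C4-C6 bond order of 1.48. The carbonyl shows a C9-O7 bond order of 1.48. C2-C9 has covered 46% of the way to its product bond order, and C6-O7 has covered 33% of the way to its product bond order. The two forming bonds have made 39% of their change in bond order on average. The blind forecast that the transition state would be central does not hold: this is an early transition state.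

Which pair of frontier orbitals lies closer, and how much charge moves between the partners? The gap from the HOMO of partner B to the LUMO of partner A at B3LYP-D3(BJ)/def2-SVP, 6.5 eV, is larger than the gap from the HOMO of partner A to the LUMO of partner B at B3LYP-D3(BJ)/def2-SVP, 4.6 eV. Partner A has given up 0.24 e of charge at the transition state, and partner B has taken up 0.24 e of charge at the transition state. The carbonyl carbon shows 0.23 e on C9 at the reactant end of the path beside 0.13 e on C9 at the transition state. The carbonyl oxygen shows -0.34 e on O7 at the reactant end of the path beside -0.44 e on O7 at the transition state.

What does reaching this shape cost? What follows is free energy (low modes after Grimme, 1 M) at ωB97M-V/def2-TZVP on geometries from B3LYP-D3(BJ)/def2-SVP in the gas phase, with each barrier counted from the separated molecules, wherever nothing else is named. For the electronic part, the 29.8 kcal/mol of electronic energy to distort partner A, the 13.8 kcal/mol of electronic energy to distort partner B and the electronic interaction energy of -25.3 kcal/mol between them add up to the barrier of 18.3 kcal/mol in electronic energy above the separated molecules at B3LYP-D3(BJ)/def2-SVP in the gas phase. The electronic distortion energy of partner B at B3LYP-D3(BJ)/def2-SVP in the gas phase, 13.8 kcal/mol, is smaller than that of partner A, 29.8 kcal/mol.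

Does a continuum medium move that electronic barrier? Going from the gas phase to the SMD (solvation model based on density) continuum model of toluene at B3LYP-D3(BJ)/def2-SVP, in electronic energy, moves the barrier, counted from the separated molecules, by 0.3 kcal/mol: the two values count as about the same. Going from the gas phase to the SMD (solvation model based on density) continuum model of acetonitrile at B3LYP-D3(BJ)/def2-SVP, in electronic energy, moves the barrier, counted from the separated molecules, by 0.4 kcal/mol: the two values count as about the same.

How do the two ends of the step compare? The calculation gives a reaction energy of -13.8 kcal/mol in free energy (low modes after Grimme, 1 M) between the separate, relaxed molecules of the two sides at ωB97M-V/def2-TZVP//B3LYP-D3(BJ)/def2-SVP in the gas phase.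

How high, then, is the free-energy barrier? The barrier in free energy (low modes after Grimme, 1 M) above the separated molecules in the gas phase, always with the saddle point and the minima on both sides as optimised at B3LYP-D3(BJ)/def2-SVP, comes to 32.6 kcal/mol at B3LYP-D3(BJ)/def2-SVP, 31.1 kcal/mol at PBE0-D3(BJ)/def2-SVP, 37.1 kcal/mol at ωB97X-D/def2-SVP, 42.3 kcal/mol at ωB97X-D/def2-TZVP and 39.7 kcal/mol at ωB97M-V/def2-TZVP. The blind forecast of 31.0 kcal/mol for the barrier in free energy (low modes after Grimme, 1 M) above the separated molecules at ωB97M-V/def2-TZVP//B3LYP-D3(BJ)/def2-SVP in the gas phase lies 8.7 kcal/mol under the calculated value.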